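Two bonds have to be broken in `CO[C:4]1=[C:9](C(F)(F)F)[CH2:3][S:2](=O)(=O)[CH2:5]1>>CO[C:4]([C:9](C(F)(F)F)=[CH2:3])=[CH2:5].O=[S:2]=O`: C3-S2 and C5-S2. The step drawn here, read from left to right, is a cheletropic loss of sulfur dioxide from a 3-sulfolene to a diene.

Start with the left-hand side. The starting material `CO[C:4]1=[C:9](C(F)(F)F)[CH2:3][S:2](=O)(=O)[CH2:5]1` is a five-membered ring of four carbons and one sulfur. Going round it from the sulfur, the atoms are S2, the methylene carbon C3, then C9, then C4, then the methylene carbon C5, and back to S2. S2 carries two oxygens, each doubly bonded, and it keeps both of them on the right-hand side. The one carbon-carbon double bond of the ring lies between C4 and C9.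

Now the groups at the reacting atoms. C4 bears a methoxy group, joined through its oxygen. C9 bears a trifluoromethyl group. Neither C4 nor C9 carries a hydrogen. C3 and C5 carry two hydrogens each and no other substituent. The two carbons attached to sulfur are different as drawn: C3 is bonded to C9, the carbon with the trifluoromethyl group, and C5 is bonded to C4, the carbon with the methoxy group.

Then the bookkeeping. With C3-S2 and C5-S2 broken, S2 leaves with its two oxygens as sulfur dioxide, `O=S=O`, and the four carbons stay behind as the open chain C3, C9, C4, C5, which is the diene `[CH2:5]=[C:4](OC)[C:9](=[CH2:3])C(F)(F)F`. C3-C9 rises to a double bond. C4-C5 rises to a double bond. C9-C4, the double bond of the ring, drops to a single bond. One carbon-carbon double bond goes in and two come out, and every carbon-carbon link of the diene is already present in the ring. No hydrogen moves: C3 and C5 are the two methylene ends of the diene, with two hydrogens each. The methoxy group stays on C4 and the trifluoromethyl group stays on C9, on neighbouring inner carbons of the chain, and the bonds inside both groups stay as drawn on both sides of the arrow.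

At B3LYP-D3(BJ)/def2-SVP in the gas phase: electronic energies, counted from the minimum at the reactant end of the path; a bond's progress is the share made of its change in Wiberg bond order between the path's two ends. 17.8 kcal/mol up to the saddle point, -3.6 kcal/mol from end to end of the path. At the saddle point C3-S2 measures 2.39 Å (bond order 0.32) and C5-S2 measures 2.12 Å (bond order 0.47). There the two breaking bonds have come 49% of their way on the mean; in its class, 408 steps computed alike, the median is 54% and eight of ten lie between 50% and 58%: this step lies at the lower edge of that span, within a point of its end. Of these steps the half with a reaction energy of +1.1 kcal/mol or under has its saddle points at a median of 54%, the other half at 55%: within a point of each other: in this class the two halves do not part; this step is of the half with the lower reaction energies. Over 87 classes computed alike the classes' saddle points lie at a median of 27% in the most downhill third of the classes, by their median reaction energies (-107.9 kcal/mol to -31.5 kcal/mol), of 39% in the middle third and of 51% in the third at the uphill end (-9.5 kcal/mol to +39.7 kcal/mol); this step's class, at +1.1 kcal/mol, stands in the last third; for related steps textbooks know this direction, the more downhill the earlier the saddle point, as the Hammond postulate. In this step's class the bonds have come within 4 points of the class's median in eight of ten or more of the steps: so much to allow for on a next step of the class. A basis as small as def2-SVP describes oxidised sulfur poorly. With the geometries unchanged, a better level, ωB97M-V/def2-TZVP, gives this step a barrier of 31.4 kcal/mol and a reaction energy of +9.7 kcal/mol. In electronic energy the step is therefore uphill, not downhill. At ωB97M-V/def2-TZVP the median reaction energy for this step's class would be about +14 kcal/mol in place of +1.1 kcal/mol.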